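This is what the forecaster had in front of it, the step as drawn with its atom labels: `Cc1c(cccc1)N1CCN(CC1)Cc1oc(cc(=O)[c:2]1[O-:6])CCl.[Br:3][CH2:1]c1ccc(F)cc1>>c1cc(N2CCN(CC2)Cc2[c:2]([O:6][CH2:1]c3ccc(F)cc3)c(cc(o2)CCl)=O)c(cc1)C.[Br-:3]`. It also had the list of bonds that change, and it had no number from the calculation, neither an energy nor a length.

As drawn, the step is an SN2 attack on an alkyl halide by an aryloxide.

The substrate carries its negative charge on O6, which stands on ring carbon C2. That six-membered ring also holds a ring oxygen, a carbonyl group and a chloromethyl group, and a methylene group joins it to a piperazine ring. In the fluorobenzyl bromide, C1 is the methylene carbon between the fluorinated benzene ring and Br3. O6-C1 forms and C1-Br3 breaks, which gives an ether and bromide ion.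

The forecaster reasoned that the charge on O6 would be spread through C2 into the carbonyl group, making the oxygen a weak nucleophile for an anion, but it was mistaken about the carbonyl, which is cross-conjugated: the charge spreads instead to the other ring carbon next to C2. It thought the ring oxygen and the chloromethyl group would pull density away too. The forecaster reasoned that the new bond would need part of that charge gathered back on O6, and that this would raise the barrier compared with a simple alkoxide. The forecaster expected the benzene ring to help at C1. Bromide was thought to be a good leaving group. The forecaster guessed a figure for the barrier from this balance. It also pictured a stretched carbon-bromine bond and a forming bond to O6 that would remain long, and it guessed a length for each.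

The origin of both energies and geometries is a neural network potential, OrbMol v2. Barriers start from the complex of both partners, in gas-phase electronic energy, if nothing else is said.

For this step the calculation comes to a barrier of 11.6 kcal/mol. The blind forecast of 12.0 kcal/mol for the barrier came out 0.4 kcal/mol too high. The path began from a single starting conformer.

Now the bond to bromine, where the computed structures give C1-Br3 measuring 1.99 Å in the path's first minimum and C1-Br3 measuring 2.44 Å at the saddle. The forecast of 2.38 Å for C1-Br3 came out 0.06 Å too short.

GFN2-xTB provided both the charges and the Wiberg bond orders. The bond to bromine carries a bond order of 0.50 for C1-Br3 at the saddle, and the link from O6 to its ring carbon shows a bond order of 1.34 for C2-O6. As for the two partners, the substrate has given up charge at the transition state, and the fluorobenzyl bromide has taken up charge at the transition state.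

The new ether link shows an O6-C1 distance of 1.45 Å at the product end. The forming bond itself comes out with a bond order of 0.27 for O6-C1 at the saddle point and O6-C1 measuring 2.08 Å in the transition state. The guess of 2.02 Å for O6-C1 lay 0.06 Å too short. The potential approximates ωB97M-V/def2-TZVPD.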